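I start with the reactant, `CC(=O)OC[N+:5](=[CH2:4])[CH-:6]/[C:10](C)=[C:1](/C)[CH3:2]`. N5 carries the formal positive charge. It is double-bonded to C4, a methylene end. C6 is also bonded to N5 and carries the formal negative charge. The third group on N5 is a methylene that bears the ester group through its oxygen. C6 holds one hydrogen and is bonded to C10. C10 bears a methyl group and is double-bonded to C1. C1 bears a methyl group and also C2. C2 is a methyl carbon too, and H2 is one of its hydrogens.

Now the step as drawn: `CC(=O)OC[N+:5](=[CH2:4])[CH-:6]/[C:10](C)=[C:1](/C)[CH3:2]>>CC(=O)OC[N:5]([CH3:4])/[CH:6]=[C:10](/C)[C:1](C)=[CH2:2]`. I read off the changes one by one. H2 leaves C2 and goes to C4. H2-C4 forms. H2-C2 breaks. N5-C4 drops to a single bond, and C4 becomes a methyl group on N5. C10-C6 rises to a double bond. C1-C10 drops to a single bond. C2-C1 rises to a double bond, so C2 becomes a methylene end.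

The step drawn here, read from left to right, is a [1,6] shift of hydrogen from a methyl group, cis to the dipole on the far carbon of the vinyl group, to the methylene end of a vinyl azomethine ylide, giving an N-methyl-1-aminodiene.

I have the atoms. Now I need numbers, and I fix the terms for them. Unless something else is named, an energy here is an electronic energy at B3LYP-D3(BJ)/def2-SVP in the gas phase and a barrier is counted from the minimum at the reactant end of the path. The bond orders are of Wiberg's kind, in the IAO basis and the charges are IAO charges.

I watch H2, with C2 on one side and C4 on the other. The point at 4% of the stretch of the path in which the bonds change has an electronic energy at B3LYP-D3(BJ)/def2-SVP in the gas phase of 0.7 kcal/mol above the minimum at the reactant end of the path, with 1.97 Å for H2-C4 (bond order 0.10), 1.13 Å for H2-C2 (0.84).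

Next I want the top of the path. Where does the transition state lie? The transition state lies at 41% of the stretch of the path in which the bonds change.

How high is it? The climb comes out as a barrier of 2.0 kcal/mol above the minimum at the reactant end of the path, in electronic energy at B3LYP-D3(BJ)/def2-SVP in the gas phase. Beside it stands a barrier of 5.1 kcal/mol above the minimum at the reactant end of the path, in electronic energy at ωB97M-V/def2-TZVP//B3LYP-D3(BJ)/def2-SVP in the gas phase.

How far have the bonds to H2 moved at the transition state? At the transition state the two forming and breaking bonds stand, on average, at 27% of their change in bond order; under 40% counts as early and over 60% as late, so it is early; the per cent of the stretch measures something else, the place on the way.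

I note the shape of the whole path and commit to it. The path runs in one stage.

I go back to H2 and its two neighbours, C4 and C2. The point at 97% of the stretch of the path in which the bonds change has an electronic energy at B3LYP-D3(BJ)/def2-SVP in the gas phase of 20.2 kcal/mol below the minimum at the reactant end of the path, with 1.10 Å for H2-C4 (bond order 0.89), 1.94 Å for H2-C2 (0.05).

The point at 97% of that stretch is not the path's end: its energy stands 7.1 kcal/mol above the minimum at the product end of the path. The step as a whole comes with a reaction energy of -27.3 kcal/mol between the minima at the two ends of the path, in electronic energy at B3LYP-D3(BJ)/def2-SVP in the gas phase.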